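Let us put the two molecules on the board. The first is `O/C=C\O`, with labels `O/[CH:8]=[CH:3]\[OH:4]`. It is a two-carbon chain in which C8 and C3 are drawn with a double bond between them. Each of the two carbons bears a hydroxyl group, and the one on C3 is O4 with its hydrogen H4. The second is `CN(C)C(=O)O`, with labels `CN(C)[C:1](O)=[O:7]`. Its carbon C1 carries a dimethylamino group, a hydroxyl group and the doubly bonded oxygen O7.

The product is `CN(C)[C:1](O)([OH:7])[CH:8](O)[CH:3]=[O:4]`. Reading across, C1-C8 forms and O7-H4 forms, while O4-H4 breaks. In the drawing, C8-C3 drops to a single bond, C3-O4 rises to a double bond, and C1-O7 drops to a single bond. C1 ends with four single bonds, and C3 ends as an aldehyde carbon. The reacting atoms C1, O7, H4, O4, C3 and C8 close a ring of six atoms at the transition state.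

What would one say from the drawings alone? The forecaster reasoned that C1 is a poor electrophile, since the nitrogen and the hydroxyl oxygen on it both feed their lone pairs into the carbonyl group. It reasoned that the product gives up this conjugation, so the barrier should be fairly high. The forecaster expected a late transition state because the two carbons would need to come close before the system commits. It pictured the carbon-carbon bond going first, with the proton expected to slide across afterwards, so that the path would show two stages. The forecaster thought that the two bonds to H4 should advance in step, since the same hydrogen is involved in both.

Now we walk the path, and we need our conventions: barriers are counted from the complex of the two partners; unless something else is named they are given in electronic energy, in the gas phase, at B3LYP-D3(BJ)/def2-SVP. Likewise, bond orders are Wiberg bond orders in the IAO basis and charges are IAO charges.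

We stop at the top and ask where H4 sits and how close the two carbons are: 60% into the stretch of the path in which the bonds change, the electronic energy at B3LYP-D3(BJ)/def2-SVP in the gas phase stands at 42.6 kcal/mol above the complex of the two partners; C1-C8 is 2.11 Å long (bond order 0.38), O7-H4 is 1.01 Å long (0.70), O4-H4 is 1.61 Å long (0.15). For the climb we write on the board a 42.6 kcal/mol barrier in electronic energy above the complex of the two partners at B3LYP-D3(BJ)/def2-SVP in the gas phase. On the same geometry, the second functional gives a 42.2 kcal/mol barrier in electronic energy above the complex of the two partners at ωB97M-V/def2-TZVP//B3LYP-D3(BJ)/def2-SVP in the gas phase. For the height, the blind forecast of 31.0 kcal/mol for the barrier in electronic energy above the complex of the two partners at B3LYP-D3(BJ)/def2-SVP in the gas phase was 11.6 kcal/mol too low.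

Where does this top lie among the bond changes? The blind forecast that the transition state would be late holds: judged by how far the bond changes have come, the transition state is late.

Next, the sequence of proton and carbon. In the calculation, along the path O7-H4 changes before C1-C8. The forecast that the carbon-carbon bond would go first does not hold. About the two bonds to H4, the blind forecast that the two bonds would change together along the path holds: along the path O7-H4 and O4-H4 change together. Regarding the form of the path as a whole, the forecast that the path would run in two stages does not hold: the path has a single stage.

What remains is to look at the carbon-carbon distance near the product end: 98% into the stretch of the path in which the bonds change, the electronic energy at B3LYP-D3(BJ)/def2-SVP in the gas phase stands at 35.4 kcal/mol above the complex of the two partners; C1-C8 is 1.70 Å long (bond order 0.77), O7-H4 is 0.97 Å long (0.79), O4-H4 is 1.82 Å long (0.07).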